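The cyclobutyl member: `C=C/[CH:1]=[CH:6]\[CH:4]=[CH:7]/[CH2:9]C1CCC1>>C=C[CH2:1]/[CH:6]=[CH:4]\[CH:7]=[CH:9]\C1CCC1`. The 4-fluorophenyl member: `C=C/[CH:1]=[CH:6]\[CH:4]=[CH:7]/[CH2:9]c1ccc(F)cc1>>C=C[CH2:1]/[CH:6]=[CH:4]\[CH:7]=[CH:9]\c1ccc(F)cc1`. Read from left to right, both reactions drawn here are of one class: each is a [1,5]-sigmatropic hydrogen shift.

The single change between the two structures is the group on C9: a cyclobutyl group in the cyclobutyl member, a 4-fluorophenyl group in the 4-fluorophenyl member. The cyclobutyl group is a saturated ring of four carbons. The 4-fluorophenyl group is a benzene ring of six carbons with a fluorine atom across from the point of attachment. The rest of each molecule is an open chain of seven carbons with three alternating double bonds: a vinyl group at one end, then C1, C6, C4 and C7, and at the other end the saturated C9, which carries two hydrogens besides its group. In both reactions the H9-C1 bond forms and the H9-C9 bond breaks, which takes H9 from one end of the five-carbon stretch C9, C7, C4, C6, C1 to the other. In the drawing, C9-C7 and C4-C6 each rise to a double bond, while C7-C4 and C6-C1 each drop to a single bond. The changed group thus stands directly on an atom that loses a bond. In each product C1 is a saturated carbon with two hydrogens, joined on one side to the vinyl group and on the other to a diene, C6-C4 and C7-C9, that ends in the changed group.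

Which barrier is the lower is said only for gaps over 1.0 kcal/mol; a barrier means, for both members, the height above the reactant at its lowest located minimum; the barriers are given in electronic energy, all of them at B3LYP-D3(BJ)/def2-SVP; one set of geometries, from the gas phase, serves both media. In the gas phase one finds a barrier of 39.7 kcal/mol for the cyclobutyl member and of 35.9 kcal/mol for the 4-fluorophenyl member; the 4-fluorophenyl member's is the lower by 3.8 kcal/mol. The barriers in a conductor-like polarizable continuum model of toluene are 40.2 kcal/mol for the cyclobutyl member and 36.4 kcal/mol for the 4-fluorophenyl member: the 4-fluorophenyl member has the lower barrier, by 3.8 kcal/mol. Between the gas phase and the conductor-like model of toluene the two barriers move by +0.5 kcal/mol (the cyclobutyl member) and +0.5 kcal/mol (the 4-fluorophenyl member): taken as the 4-fluorophenyl member's barrier less the cyclobutyl member's, the gap is -3.8 kcal/mol before the change and after, the same to the tenth. Among 243 counted pairs that 139 reactions of the class form, the same change of medium moves a barrier by 0.3 kcal/mol in the median and a pair's gap by 0.1 kcal/mol, sizes without sign; eight of ten gaps move by 0.2 kcal/mol or less; of the 113 pairs with a called gap in the gas phase the order is the same in the conductor-like model of toluene for 109, the other way round for none and too close to call for 4; the class's count takes in this pair too. Should a further pair of this class come up, the gap in the gas phase carries over to the conductor-like model of toluene as it is, within 0.2 kcal/mol in eight cases of ten; against a gap's 0.1 kcal/mol, a barrier's own median move is 0.3 kcal/mol: twice as much or more; how true the continuum model is lies outside these numbers. This pair's gap moves by 0.0 kcal/mol, within the allowance of 0.2 kcal/mol; the 4-fluorophenyl member has the lower barrier in the gas phase and in the conductor-like model of toluene alike: the order holds.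

How often such an estimate holds was counted on some computed cases of the class; for further cases it may hold less often.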